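A: Start with the drawn reactant, `O/[C:3](=[C:6](\O)[CH:4](O)[OH:8])[CH3:1]`. C3 and C6 share a double bond, and each of them carries a hydroxyl group. C3 also holds the methyl carbon C1. C6 holds C4, a carbon with one hydrogen and two hydroxyl groups; one of those hydroxyls is O8 with H8 on it.

B: And the products?

A: Three fragments: `O[CH:4]=[O:8]`, `[CH4:1]` and `O[C:3]#[C:6]O`. H8 ends up on the methyl carbon, so C1-H8 forms and O8-H8 breaks. The methyl group departs, so C1-C3 breaks. The carbon with the two oxygens departs too, so C4-C6 breaks.

B: That leaves two carbon atoms with a hydroxyl group each. What happens to the bonds that stay?

A: In the drawings C4-O8 rises to a double bond, and the double bond between C6 and C3 is drawn triple in the product.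

B: Count the atoms that take part.

A: C1, H8, O8, C4, C6, C3, and back to C1. At the saddle point these reacting atoms form a ring of six atoms.

B: Three bonds are cut and one is made in a single step. How high is the barrier, and how much does the number move when the same saddle point is evaluated with other functionals and another basis set?

A: A word on conventions comes before any energy: barriers are counted from the minimum at the reactant end of the path; unless something else is named they are given in electronic energy, in the gas phase, at B3LYP-D3(BJ)/def2-SVP. The saddle point and the minima on both sides were optimised there; every other level is a single point on those geometries.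

B: Then give me the barriers, one functional after another.

A: The calculation finds that on the geometries optimised at B3LYP-D3(BJ)/def2-SVP, the saddle point's and those of the minima on both sides, the barrier in electronic energy above the minimum at the reactant end of the path in the gas phase comes to 109.9 kcal/mol at B3LYP/def2-SVP, 119.5 kcal/mol at M06-2X/def2-TZVP, 118.9 kcal/mol at ωB97M-V/def2-TZVP and 109.6 kcal/mol at B3LYP-D3(BJ)/def2-SVP.

B: The first and the last of these levels differ only in the dispersion term. What does it do here?

A: For this step, at B3LYP-D3(BJ)/def2-SVP, in electronic energy, the D3(BJ) dispersion term moves the barrier, counted from the minimum at the reactant end of the path, by 0.3 kcal/mol, which counts as about the same.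

B: Now the reaction energies, in the same order.

A: Starting from the geometry's own level, the calculation gives a reaction energy of 49.8 kcal/mol in electronic energy between the minima at the two ends of the path at B3LYP-D3(BJ)/def2-SVP in the gas phase. Leaving the dispersion term out gives a reaction energy of 47.3 kcal/mol in electronic energy between the minima at the two ends of the path at B3LYP/def2-SVP//B3LYP-D3(BJ)/def2-SVP in the gas phase. The next functional gives a reaction energy of 54.6 kcal/mol in electronic energy between the minima at the two ends of the path at M06-2X/def2-TZVP//B3LYP-D3(BJ)/def2-SVP in the gas phase. The last one gives a reaction energy of 55.2 kcal/mol in electronic energy between the minima at the two ends of the path at ωB97M-V/def2-TZVP//B3LYP-D3(BJ)/def2-SVP in the gas phase.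

B: Back to the barrier. What are the shifts against the level of the geometry?

A: According to the calculation, going from B3LYP-D3(BJ)/def2-SVP to M06-2X/def2-TZVP//B3LYP-D3(BJ)/def2-SVP, in electronic energy in the gas phase, raises the barrier, counted from the minimum at the reactant end of the path, by 9.9 kcal/mol.

B: And the remaining level?

A: According to the calculation, going from B3LYP-D3(BJ)/def2-SVP to ωB97M-V/def2-TZVP//B3LYP-D3(BJ)/def2-SVP, in electronic energy in the gas phase, raises the barrier, counted from the minimum at the reactant end of the path, by 9.3 kcal/mol.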